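The 4-(trifluoromethyl)phenyl member: `FC(F)(F)c1ccc(/[CH:8]=[CH:9]/[CH2:4][SiH3:3])cc1>>FC(F)(F)c1ccc([C@@H:8]([CH:9]=[CH2:4])[SiH3:3])cc1`. The dimethoxymethyl member: `COC(OC)/[CH:8]=[CH:9]/[CH2:4][SiH3:3]>>COC(OC)[C@H:8]([CH:9]=[CH2:4])[SiH3:3]`.

Taken from left to right as drawn, the one reaction is a 1,3-silyl shift of an allylsilane and so is the other.

The single change between the two structures is the group on C8: a benzene ring in the 4-(trifluoromethyl)phenyl member, with its trifluoromethyl group on the ring carbon opposite the one bonded to C8, and a carbon bearing two methoxy groups and one hydrogen in the dimethoxymethyl member. On the left-hand side of each reaction stands a chain of three carbons, in the order C4, C9, C8: C4 is a methylene carbon bearing the silyl group, and C9 and C8 share a double bond. On the right-hand side, the silyl group stands on C8, and C4 is a methylene end. Si3-C8 is a new bond on the right-hand side, and Si3-C4 is gone. C4-C9 rises to a double bond, and C9-C8 drops to a single bond. C8 is one of the atoms whose bonds change, and the varied group sits directly on it on both sides. On the right-hand side, C8 carries four different substituents: silyl, vinyl, hydrogen and the varied group.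

Reaction energies are ranked with their signs, the more negative being the lower, and not ranked at 1.0 kcal/mol or less apart; either member's reaction energy is a difference between the reactant and the product, each at its lowest located minimum: right-hand side less left-hand side; the reaction energies compared are electronic ones, for the gas phase; reactants and products keep the structures optimised at B3LYP-D3(BJ)/def2-SVP, at whichever level their energy is computed.

The reaction energies at B3LYP-D3(BJ)/def2-SVP are 6.5 kcal/mol (the 4-(trifluoromethyl)phenyl member) and 2.1 kcal/mol (the dimethoxymethyl member); the difference comes to 4.4 kcal/mol, and the lower value belongs to the dimethoxymethyl member.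

At ωB97M-V/def2-TZVP, 4.5 kcal/mol is computed as the reaction energy of the 4-(trifluoromethyl)phenyl member, 2.2 kcal/mol as that of the dimethoxymethyl member; the dimethoxymethyl member's reaction energy is the lower of the two, by 2.3 kcal/mol.

The dimethoxymethyl member's reaction energy less the 4-(trifluoromethyl)phenyl member's equals the energy of an exchange on paper, in which the dimethoxymethyl member's reaction runs forwards and the 4-(trifluoromethyl)phenyl member's backwards.

The shifts from B3LYP-D3(BJ)/def2-SVP to ωB97M-V/def2-TZVP are -2.0 kcal/mol (the 4-(trifluoromethyl)phenyl member) and +0.1 kcal/mol (the dimethoxymethyl member): the difference goes from -4.4 kcal/mol to -2.3 kcal/mol, a change of 2.1 kcal/mol.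

In this class, where 245 pairs of 186 reactions are counted, by size, reaction energies shift by 0.8 kcal/mol in the median and differences change by 0.6 kcal/mol; eight in ten differences change by no more than 1.6 kcal/mol; 137 pairs can be ranked at B3LYP-D3(BJ)/def2-SVP, and at ωB97M-V/def2-TZVP the ranking is unchanged in 94, reversed in none and lost, as too close, in 43; this pair was itself counted.

For one more pair from the class, take the difference at ωB97M-V/def2-TZVP to be its value at B3LYP-D3(BJ)/def2-SVP: within 1.6 kcal/mol of that value eight times out of ten; in 94 of the 137 ranked pairs the lower member stays the same; the 0.6 kcal/mol of a difference compares with 0.8 kcal/mol for a reaction energy on its own: larger, though not double; agreement between the two settings is counted; the accuracy of either level is a separate matter.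

Held against that rule, this pair's difference changes by 2.1 kcal/mol, outside the rule's 1.6 kcal/mol; the ranking is the same both times: the dimethoxymethyl member lies lower at B3LYP-D3(BJ)/def2-SVP and at ωB97M-V/def2-TZVP.

How often such an estimate holds was counted on some computed cases of the class; for further cases it may hold less often.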